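`F/[CH:3]=[CH:5]/[CH:4]=[CH2:1].CC(C)[CH:6]=[O:8]>>CC(C)[C@@H:6]1[CH2:1][CH:4]=[CH:5][C@H:3](F)[O:8]1`

`F/[CH:3]=[CH:5]/[CH:4]=[CH2:1].C1CC1[CH:6]=[O:8]>>F[C@@H:3]1[CH:5]=[CH:4][CH2:1][C@H:6](C2CC2)[O:8]1`

The two reactions drawn here belong to one class: read from left to right, each is a hetero-Diels-Alder reaction of a diene with a heterodienophile.

The single change between the two structures is the group on C6 of the aldehyde: an isopropyl group in the isopropyl member, a cyclopropyl group in the cyclopropyl member. Everything else in the drawings is shared. The diene is the same fluorinated four-carbon chain in both, running C1, C4, C5, C3, with a methylene end at C1 and the fluorine on C3; its double bonds are C1-C4 and C5-C3. The heterodienophile is the carbonyl double bond C6-O8, and C6 carries one hydrogen and the varied group. In both reactions two bonds form: C1-C6 joins the methylene end of the diene to the carbonyl carbon, and C3-O8 joins the fluorine-bearing carbon to the carbonyl oxygen. No bond breaks. C1-C4 drops to a single bond, C5-C3 drops to a single bond, C4-C5 rises to a double bond, and C6-O8 drops to a single bond. The varied group is bonded directly to C6, an atom that gains a new bond. Each product is a dihydropyran, a six-membered ring of O8, C3, C5, C4, C1 and C6, with its one double bond at C4-C5, the fluorine on C3 and the isopropyl or cyclopropyl group on C6.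

The numbers compared are electronic energies at B3LYP-D3(BJ)/def2-SVP; both members' barriers are counted from the separated molecules; no structure is optimised anew in the solvent model: the geometries are the gas-phase ones; two barriers that lie 1.0 kcal/mol or less apart count as too close to call. In the gas phase, the isopropyl member has a barrier of 18.3 kcal/mol and the cyclopropyl member one of 20.9 kcal/mol; the isopropyl member's is the lower by 2.6 kcal/mol. The isopropyl member's barrier stands at 19.8 kcal/mol and the cyclopropyl member's at 21.9 kcal/mol in a conductor-like polarizable continuum model of acetonitrile; the gap is 2.1 kcal/mol, and the lower barrier is the isopropyl member's. Set against the gas phase, the conductor-like model of acetonitrile moves the isopropyl member's barrier by +1.5 kcal/mol and the cyclopropyl member's by +1.0 kcal/mol; with its sign, as the cyclopropyl member's barrier less the isopropyl member's, the gap reads +2.6 kcal/mol and then +2.1 kcal/mol: a move of 0.5 kcal/mol. Across 501 counted pairs of 513 reactions in this class, a gap moves by 0.6 kcal/mol in the median where a barrier moves by 0.9 kcal/mol (sizes alone), and by 1.3 kcal/mol or less in eight pairs of ten; where the gap is called in the gas phase, in 350 pairs, the order holds in the conductor-like model of acetonitrile in 322, turns in none and is too close to call in 28; this pair is among those counted. With a further pair of the class in view, what the gap is in the gas phase serves as the estimate in the conductor-like model of acetonitrile, and eight of ten stay within 1.3 kcal/mol of that; the barriers themselves move somewhat further: 0.9 kcal/mol in the median against 0.6 kcal/mol, less than twice as far; none of these numbers says how accurate the continuum model is. For this pair the gap's move is 0.5 kcal/mol: within the 1.3 kcal/mol that covers eight cases of ten; the isopropyl member has the lower barrier in the gas phase and in the conductor-like model of acetonitrile alike: the order holds.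

How often such an estimate holds was counted on some computed cases of the class; for further cases it may hold less often.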